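`C[O:5][C:3][CH2:4]C1OCCO1`

You have one bond to make and one to break, both at H4: `C[O:5][C:3][CH2:4]C1OCCO1>>C[O:5]/[CH:3]=[CH:4]\C1OCCO1`. H4-C3 forms. H4-C4 breaks. As drawn, from left to right, this step is a 1,2-shift of hydrogen in a singlet carbene.

Take the reactant atom by atom, starting at the carbene carbon. What does C3 carry? It has two neighbours and no hydrogen: C4 and O5, the oxygen of a methoxy group. The group on the carbene carbon is therefore attached through oxygen, and you can read that straight off the drawing.

What does C4 carry? It has H4, a second hydrogen and the ring carbon of a dioxolane, besides its bond to C3. Count that ring and you find five members, two oxygens and three carbons. The carbon attached to C4 stands between the two ring oxygens and bears a hydrogen of its own. The neighbour of C4 thus has two oxygens directly on it, and C3 has one.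

Now follow H4. It leaves C4 and arrives on C3, the adjacent atom. In the same step, C4-C3 rises to a double bond. Where does that leave each carbon? C3 now carries O5, the former H4 and the double bond to C4. C4 carries its remaining hydrogen, the ring carbon and that same double bond. What you have on the right is an enol ether, with the methoxy group at one end of the double bond and the dioxolane ring at the other. The product is drawn with these two groups on the same side of the double bond.

What comes through as drawn? The methyl group on O5 and the dioxolane ring keep their atoms and their connections. Your attention belongs on H4, the one atom that changes its partner, passing between two carbons that are already bonded to each other. The question for the path is then a plain one: how far have H4-C3 and H4-C4 come when the saddle point is reached, and where does this step stand among its like?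

A bond's progress is the share made of its change in Wiberg bond order from end to end of the path; the energies, electronic, in the gas phase, at B3LYP-D3(BJ)/def2-SVP, count from the minimum at the reactant end of the path. The barrier comes to 21.7 kcal/mol, the reaction energy to -50.5 kcal/mol. The saddle point has H4-C3 at 1.32 Å (bond order 0.44) and H4-C4 at 1.33 Å (bond order 0.46). The 74 steps of its class, computed alike, have a median of 48% for how far the two forming and breaking bonds have come at the saddle point, and eight of ten lie between 38% and 52%; here it is 48% on the mean: this step lies inside that span. Of these steps the half with a reaction energy of -53.6 kcal/mol or under has its saddle points at a median of 44%, the other half at 51%: in this class the bonds have come less far at the saddle points of the more downhill steps; this step is of the less downhill half. Three classes computed alike, in the order of their median reaction energies, each with that median and with the median of how far the bonds have come at its saddle points: this step's class, 74 steps: -53.6 kcal/mol, 48%; a transfer of two hydrogens from an amine borane to an imine, 53 steps: -19.8 kcal/mol, 38%; a [2,3]-sigmatropic rearrangement of a propargylic sulfenate to an allenyl sulfoxide, 34 steps: +4.2 kcal/mol, 50%. Within 10 points of the median of this step's class: there lie eight of ten or more of its steps, and so much a next step of the class has to allow for; less far the more downhill that next step is. At the more reliable ωB97M-V/def2-TZVP the median reaction energy for the [2,3]-sigmatropic rearrangement of a propargylic sulfenate to an allenyl sulfoxide would be about -4 kcal/mol in place of +4.2 kcal/mol, so over half of the steps counted for it are downhill, not uphill.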